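`c1sc2[n:2]c[nH]c(=O)c2c1C(NCc1ccc(CN(C)C)cc1)=O.[CH3:7][Cl:5]`

How much of the new N2-C7 bond and of the old C7-Cl5 bond is there at the saddle point when this ring nitrogen meets the chloromethane?

The step as drawn: `c1sc2[n:2]c[nH]c(=O)c2c1C(NCc1ccc(CN(C)C)cc1)=O.[CH3:7][Cl:5]>>c1sc2[n+:2](c[nH]c(=O)c2c1C(=O)NCc1ccc(cc1)CN(C)C)[CH3:7].[Cl-:5]`

The step is a halide displacement at carbon by the ring nitrogen of a pyridine-type heteroarene.

Reading the drawing: one bond forms, N2-C7, and one breaks, C7-Cl5. The substrate's fused core is a six-membered ring joined to a five-membered ring that contains sulfur. N2 belongs to the six-membered ring and carries no hydrogen; its two ring neighbours are a carbon bearing one hydrogen and the fusion carbon that also holds the sulfur. C7 is a methyl carbon, with three hydrogens and the chlorine. Both reactants are neutral as drawn, while the products are a ring with a positive charge on N2 and a chloride. The substrate has other nitrogens as well: the one in the dimethylamino group, the amide nitrogen and the ring nitrogen bearing hydrogen. None of them changes a bond in this step.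

What do the two reacting bonds look like at the transition state? For comparison, the chloromethane has C7-Cl5 measuring 1.78 Å at the path's reactant end. The saddle point has an N2-C7 length of 1.83 Å and C7-Cl5 at 2.40 Å at the transition state. The methylated ring shows an N2-C7 distance of 1.50 Å at the product end of the path.

And how much bond do those distances carry? A note for later: bond orders (Wiberg) and charges are from GFN2-xTB. The saddle point carries an N2-C7 bond order of 0.47 at the saddle point beside a C7-Cl5 bond order of 0.45.

Which partner gives electrons? Here the substrate has given up charge at the saddle point, and the chloromethane has taken up charge at the saddle point.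

Last question: how high is the climb?

Behind the energies and structures stands the neural network potential OrbMol v2.

A note for the energies: the zero is the complex of the two partners, with gas-phase electronic energy, unless noted.

The step comes out with a barrier of 41.9 kcal/mol. The path was followed from one initial conformer. The potential imitates ωB97M-V/def2-TZVPD.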